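How high is the barrier in each of these two amides? I turn to the drawings. Compound P is `[c:1]1([NH:5][C:7](=[O:4])[c:6]2ccc(cc2)OCc2ncccc2)c(C)c(cc[c:2]1C)-c1ncc[nH]1`. Compound Q is `c1(OC(F)(F)F)ccc(cc1)Oc1ccc(S([C@]2(CCC3(C2)CCNCC3)[C:10](=[O:13])[NH:9][c:14]2cc(OC)ccc2[NH2:8])(=O)=[O:12])cc1`. The step, each time, is a turn about the bond from carbon to nitrogen in an N-aryl amide. I see the same unit twice: an aromatic ring on nitrogen, one hydrogen on that nitrogen, and a carbonyl carbon as its third neighbour. The axis is C7-N5 in compound P and C10-N9 in compound Q. The neighbours differ. In compound P, methyl groups sit on both ring carbons beside C1, one ring position further on carries an imidazole, and C7 carries a benzene ring with a pyridylmethoxy tail. In compound Q, a methoxy group sits on the ring of C14, and the ring carbon beside C14 carries an amino group holding H8. C10 sits on a ring carbon that also carries a sulfonyl group with O12. That ring shares a spiro carbon with a piperidine. The sulfur also holds an aryl ether ending in a trifluoromethoxy group. I mark H8 and O12 as a pair to watch. The neural network potential OrbMol v2 yielded both energies and geometries. I begin with compound P. The zero is the first minimum, with gas-phase electronic energy. I get a barrier of 14.8 kcal/mol for compound P. Each barrier comes from one starting conformer only. Then comes a barrier of 13.1 kcal/mol for the way back of compound P. The second minimum of compound P sits 1.7 kcal/mol above the first. Now I follow O4. The side of O4 of compound P is held by C1 before the turn and by H5 after the turn. The torsion angle O4-C7-N5-H5 of compound P moves from about 160° through 53° at the saddle point to about 5°. The torsion angle O4-C7-N5-C1 of compound P reads -74° at the transition state, against about 5° before the turn and about -165° after the turn. At the saddle point both groups on N5 of compound P lean toward O4, one on each face of the carbonyl plane. I check the axis and its nitrogen. C7-N5 of compound P reads 1.44 Å in the transition structure, against 1.37 Å before the turn and 1.37 Å after the turn. The total of the bond angles around N5 of compound P goes from 356° before the turn to about 340° at the transition state and to 359° after the turn. Then I look at the neighbouring bonds. C1-N5 of compound P turns as well on the way. The departure from flat about C1-N5 of compound P reads about 35° in the transition structure, against about 65° before the turn and about 55° after the turn. C7-C6 of compound P turns as well on the way. Before the turn C7-C6 of compound P is 1.50 Å, at the transition state 1.48 Å, after the turn 1.49 Å. All these numbers have one origin. OrbMol v2 was trained to match ωB97M-V/def2-TZVPD. Now I take compound Q, which shows a climb of 19.9 kcal/mol to the saddle point for compound Q. The second minimum of compound Q sits 7.6 kcal/mol above the first. C14 and H9 of compound Q trade places: C14 is on the side of O13 before the turn, H9 after the turn. C10-N9 of compound Q reads 1.43 Å at the saddle point, against 1.36 Å before the turn and 1.36 Å after the turn. The group joined through C14-N9 of compound Q turns as well. Now the pair I marked, and then the amide hydrogen. The contact H8···O12 of compound Q reads 3.9 Å in the transition structure, against 2.3 Å before the turn and 2.1 Å after the turn. H9···O12 of compound Q is 2.1 Å before the turn, 2.7 Å in the transition state and 3.9 Å after the turn. I set the two results side by side. Compound Q has the higher barrier, 5.1 kcal/mol above that of compound P. I look back at the two drawings. These are different molecules, so a gap in barrier need not come from the axis alone. I add a last note on the paths. Each molecule has one computed transition state here, and more may exist.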